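`CC[C:8]#[N+:1][N-:7]C.COC[C:2]#[CH:9]`

What does putting an ethoxy group on C2, in place of a methoxymethyl group, do to the barrier of this ring closure?

Let us start with the drawings. The methoxymethyl member is `CC[C:8]#[N+:1][N-:7]C.COC[C:2]#[CH:9]>>CC[c:8]1[n:1][n:7](C)[cH:9][c:2]1COC`, and the ethoxy member is `CC[C:8]#[N+:1][N-:7]C.CCO[C:2]#[CH:9]>>CCO[c:2]1[c:8](CC)[n:1][n:7](C)[cH:9]1`. Both begin from the same molecule, `CC[C:8]#[N+:1][N-:7]C`, with an ethyl group on C8 and a methyl group on N7. In both alkynes the terminal carbon C9 bears a hydrogen, and the other alkyne carbon, C2, bears the group that varies. Two bonds form, C8-C2 and N7-C9. Each product holds a ring of five atoms. The change therefore sits directly on an atom that takes on a new bond. In the ethoxy member an oxygen is attached to C2 itself, while in the methoxymethyl member one carbon stands between C2 and the oxygen.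

From these structures one would expect the methoxymethyl group to behave much like a simple alkyl group. The forecaster reasoned that the oxygen lone pair of the ethoxy group would conjugate with the triple bond. It reasoned that C9 would become the electron-rich end and C2 the electron-poor end. The forecaster judged the pairing of C2 with C8 and C9 with N7 to be mismatched for the ethoxy alkyne. It expected that mismatch and the loss of the conjugation to raise the barrier of the ethoxy member. The forecaster expected the methoxymethyl member to have the lower barrier and guessed the size of the gap.

For the energies, the level is ωB97M-V/def2-TZVP//B3LYP-D3(BJ)/def2-SVP in the gas phase, the energies are given in electronic energy and a barrier is counted from the separated molecules, unless something else is named. The blind forecast that the methoxymethyl member would have the lower barrier holds: the barrier in electronic energy above the separated molecules at ωB97M-V/def2-TZVP//B3LYP-D3(BJ)/def2-SVP in the gas phase for the methoxymethyl member, 5.0 kcal/mol, is lower than that for the ethoxy member, 7.1 kcal/mol. As for the margin, the blind forecast of 2.5 kcal/mol for the gap by which the methoxymethyl member would lie below the other, both barriers taken in electronic energy above the separated molecules at ωB97M-V/def2-TZVP//B3LYP-D3(BJ)/def2-SVP in the gas phase, came out 0.4 kcal/mol too large, which counts as a hit. Set member beside member, the barrier in electronic energy above the separated molecules at ωB97M-V/def2-TZVP//B3LYP-D3(BJ)/def2-SVP in the gas phase of the ethoxy member lies 2.1 kcal/mol above that of the methoxymethyl member.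

Now let us look at each transition state, one bond at a time. By bond order is meant the Wiberg bond order in the IAO basis, by charge the IAO charge, at B3LYP-D3(BJ)/def2-SVP. Begin at C2, the atom carrying the group that was changed: C8-C2 at the transition state of the methoxymethyl member, 2.38 Å, is longer than that bond at the transition state of the ethoxy member, 2.29 Å. Then take the other new bond, at the terminal carbon: N7-C9 at the transition state of the ethoxy member, 2.56 Å, is longer than that bond at the transition state of the methoxymethyl member, 2.40 Å.

The two alkyne carbons come next. On C2, the charge on C2 at the transition state of the ethoxy member, 0.12 e, is more positive than that at the transition state of the methoxymethyl member, -0.09 e. On C9, the charge on C9 at the transition state of the ethoxy member, -0.34 e, is more negative than that at the transition state of the methoxymethyl member, -0.22 e. The atoms of the other molecule deserve a look too: the two members are about the same in the charge on C8 and the charge on N7, all at the transition state.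

How evenly do the two new bonds develop within each member? At the transition state of the methoxymethyl member, C8-C2 and N7-C9 are about equally far along, and C8-C2 and N7-C9 are about equally far along at the transition state of the ethoxy member. As for the place on the path, the transition state is early in both members.

And how does each path end, once the ring stands? The reaction energy in electronic energy between the separate, relaxed molecules of the two sides at ωB97M-V/def2-TZVP//B3LYP-D3(BJ)/def2-SVP in the gas phase for the methoxymethyl member, -114.6 kcal/mol, and that for the ethoxy member, -115.5 kcal/mol, are about the same.

Now repeat the barrier comparison with the method behind the geometries: the barrier in electronic energy above the separated molecules at B3LYP-D3(BJ)/def2-SVP in the gas phase for the ethoxy member, 3.9 kcal/mol, is higher than that for the methoxymethyl member, 1.2 kcal/mol.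

And the C8-C2 distance at the transition state, how does it go with the barrier in this pair?

In this pair the lower barrier in electronic energy above the separated molecules at ωB97M-V/def2-TZVP//B3LYP-D3(BJ)/def2-SVP in the gas phase goes with the longer C8-C2 distance at the transition state.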